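The case is drawn as `COc1cccc([C:5](=[O:6])[CH:7]=[C:9]=[O:4])c1.CO[C:2]#[CH:1]>>COc1cccc(-[c:5]2[o:6][c:2](OC)[cH:1][c:9](=[O:4])[cH:7]2)c1`, and the groups on the reacting atoms can be read straight off it. One partner, `COc1cccc([C:5](=[O:6])[CH:7]=[C:9]=[O:4])c1`, has a benzene ring with a methoxy group meta to its side chain. That ring stands on C5, a carbonyl carbon doubly bonded to O6. C5 is singly bonded to C7, which carries one hydrogen, and C7 is doubly bonded to C9, which is doubly bonded in turn to O4: the end of the chain is a ketene. The other partner, `[CH:1]#[C:2]OC`, is a terminal alkyne. Its C2 bears a methoxy group and its C1 bears a hydrogen, so the two alkyne carbons are distinct.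

Now the atom count. The chain O6, C5, C7, C9 offers four atoms with open ends at O6 and C9, and the alkyne offers two, so joining them end to end closes a six-membered ring. Two pairings of the ends are conceivable. The product `COc1cccc(-[c:5]2[cH:7][c:9](=[O:4])[cH:1][c:2](OC)[o:6]2)c1` shows which one is drawn: O6 is bonded to C2, and C9 to C1. The ring oxygen O6 therefore has the aryl-bearing C5 on one side and the methoxy-bearing C2 on the other, and C9 with its carbonyl oxygen O4 stands across the ring from O6.

Two bonds form in this step, O6-C2 and C9-C1, and no bond breaks. O6-C5 drops to a single bond, C7-C9 drops to a single bond, and C5-C7 rises to a double bond. C2-C1 goes from a triple bond to a double bond. C9-O4 is drawn double on both sides of the arrow. Every hydrogen stays on its carbon, and every atom of the two partners reappears in the product. The drawings settle the connectivity and leave open the course of the bonds along the path. How high is the barrier on the way to this ring?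

Energies are electronic, at B3LYP-D3(BJ)/def2-SVP; the barrier is counted from the complex of the two partners; each number in a solvent rests on single points at the gas-phase geometries and is set against the gas phase; 0.5 kcal/mol or less counts as about the same. For this addition of the alkyne to the chain, the calculation gives a barrier of 9.9 kcal/mol in the gas phase. For acetonitrile, the conductor-like model raises the barrier by 0.8 kcal/mol; SMD raises it by 0.8 kcal/mol. For toluene, the conductor-like model raises the barrier by 0.4 kcal/mol; SMD raises it by 0.1 kcal/mol: both count as about the same as in the gas phase. In the conductor-like model the barrier comes out about the same in acetonitrile and in toluene: 0.4 kcal/mol apart. Charges are IAO charges. The labelled atoms are O6, C5, C7, C9 and O4 of the chain and C1 and C2 of the alkyne, and at them O6-C2 and C9-C1 form, O6-C5 and C7-C9 drop to single bonds, C5-C7 rises to a double bond and C2-C1 becomes a double bond. Signs aside, the labelled atoms bear 0.12 e more charge at the transition state than at the reactant end of the path. In every 100 steps computed alike whose labelled atoms bear over 0.10 e more charge, signs aside, at the transition state, acetonitrile in the conductor-like model lowers the barrier in 62, raises it in 17 and leaves it about the same in 21: this step belongs to the 17 with the higher barrier; in SMD acetonitrile raises this step's barrier.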